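`Br[C:3]([CH:1]=[CH2:7])=[CH2:4].C[CH:5]=[O:9]`

A bromine atom sits on C3 of the diene `Br[C:3]([CH:1]=[CH2:7])=[CH2:4]`: C3 is double-bonded to the methylene end C4 and singly bonded to C1, a carbon with one hydrogen that is double-bonded to the other methylene end, C7. In the aldehyde `C[CH:5]=[O:9]`, a methyl group and a hydrogen sit on the carbonyl carbon C5, which is double-bonded to O9. The product as drawn is `C[C@H:5]1[CH2:4][C:3](Br)=[CH:1][CH2:7][O:9]1`. As drawn, from left to right, this step is a hetero-Diels-Alder reaction of a diene with a heterodienophile. Two bonds form: C4-C5 joins the methylene end C4 to the carbonyl carbon, and C7-O9 joins the other methylene end to the oxygen. C5-O9 drops to a single bond, as do C4-C3 and C1-C7, and C3-C1 rises to a double bond. In the new six-membered ring, O9 links C5 and C7, C5 is a stereocentre bearing the methyl group, and C3 bears the bromine atom on the ring double bond. B3LYP-D3(BJ)/def2-SVP for energies, geometries and harmonic frequencies alike, ideal gases at 298.15 K and 1 atm each; in this class two molecules meet at the saddle point, and barriers count from the separated molecules. This step's numbers are for its exo transition state, which lies above the endo one. A Gibbs free energy of activation adds to the electronic barrier the changes in zero-point energy, thermal enthalpy and, times minus the temperature, entropy. +15.0 kcal/mol: that is the correction of this step, whose barrier is 21.4 kcal/mol in electronic energy and 36.4 kcal/mol in free energy. +13.8 kcal/mol is the entropy term by itself: where two molecules moved and turned freely, one unit does so at the saddle point, and the rest has become vibration. Over 630 counted steps of the class: a median correction of +15.1 kcal/mol, +14.2 kcal/mol to +15.9 kcal/mol for four in five; this step's correction lies inside that range. To estimate a further step of this class, add 15.1 kcal/mol to its electronic barrier and expect to be within 0.9 kcal/mol, as for at least four in five counted steps. Tried on this step: 21.4 kcal/mol and 15.1 kcal/mol add up to 36.5 kcal/mol; the calculation gives 36.4 kcal/mol: 0.1 kcal/mol off, inside the margin.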